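Begin with what the drawing shows on and beside the reacting atoms: `[CH:9]#[N+:3][CH2-:5].Fc1ccccc1C[C:8]#[CH:1]>>Fc1ccccc1C[C:8]1=[CH:1][CH:9]=[N:3][CH2:5]1`. C8 bears a methylene group that leads on to a benzene ring with a fluorine atom, while C1 bears one hydrogen. C5 is a methylene end with the formal negative charge, and it is bonded to the positively charged N3. C9 bears one hydrogen and is the other neighbour of N3. As drawn, from left to right, this step is a 1,3-dipolar cycloaddition of a nitrile ylide to an alkyne. Partner A is `[CH:9]#[N+:3][CH2-:5]`, which bears N3, C5 and C9, and partner B is `[CH:1]#[C:8]Cc1ccccc1F`, which bears C1 and C8. Two bonds must form, C9-C1 and C5-C8. The product as drawn holds a five-membered ring.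

Does one of the two bonds get there sooner? The drawing cannot say. Any answer needs a yardstick: by bond order is meant the Wiberg bond order in the IAO basis, by charge the IAO charge, at B3LYP-D3(BJ)/def2-SVP. The forecaster reasoned that partner A should act mainly as a nucleophile through C5. It reasoned that C8 should be the better acceptor of the two alkyne carbons. It argued that C9 would build its bond only as negative charge was relayed onto N3. The forecaster concluded that C5-C8 should run ahead of C9-C1 and that C5-C8 should be the shorter of the two at the saddle point. It thought that partner A should be very reactive and that the barrier above the complex should be low.

What does the saddle point look like? The calculation locates one with a single imaginary frequency of 424i cm-1. Its two forming bonds come out at 2.42 Å for C9-C1 and 2.49 Å for C5-C8 at the transition state. The forecast that C5-C8 would be the shorter of the two does not hold. The forecast of 2.55 Å for C9-C1 is 0.13 Å longer than the calculated value and counts as a hit. The forecast of 2.25 Å for C5-C8 is 0.24 Å shorter than the calculated value. For scale, the same two bonds end at a C9-C1 distance of 1.47 Å at the product end of the path and a C5-C8 distance of 1.51 Å.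

Distances can mislead, so what do the bond orders say? The saddle point has a C9-C1 bond order of 0.23 at the transition state and a C5-C8 bond order of 0.21. What of the bonds already present? Here the structure has a C1-C8 bond order of 2.63 and an N3-C5 bond order of 1.47. Next, the forming bonds on the scale of the whole path: C9-C1 stands at 20% of its change in bond order, and C5-C8 stands at 21% of its change in bond order. The balance between them comes to a synchronicity of 1.00 at the transition state. The blind forecast that C5-C8 would be further along than C9-C1 at the transition state does not hold: at the transition state, C5-C8 and C9-C1 are about equally far along.

Does the motion across the saddle point tell a different story from the bond orders? Of the stretching of the two forming bonds in the imaginary mode, C9-C1 makes up 49%. Along the path C5-C8 and C9-C1 change together, and along the path the bonds change in one stage. And where on the path does the saddle point lie? The two forming bonds have made 20% of their change in bond order on average at the transition state, and the transition state is early.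

How high is the climb, and does the answer hang on the method? Energies are given in free energy (harmonic, 1 atm) at ωB97X-D/def2-TZVP//B3LYP-D3(BJ)/def2-SVP in the gas phase and a barrier is counted from the complex of the two partners, unless something else is named. Keeping the structures of the saddle point and of the minima on both sides as B3LYP-D3(BJ)/def2-SVP gave them, the barrier in free energy (harmonic, 1 atm) above the complex of the two partners in the gas phase is 14.0 kcal/mol at B3LYP-D3(BJ)/def2-SVP, 16.3 kcal/mol at B3LYP/6-31G(d), 15.4 kcal/mol at ωB97M-V/def2-TZVP, 15.8 kcal/mol at ωB97X-D/def2-SVP and 16.4 kcal/mol at ωB97X-D/def2-TZVP. The blind forecast of 12.0 kcal/mol for the barrier in free energy (harmonic, 1 atm) above the complex of the two partners at ωB97X-D/def2-TZVP//B3LYP-D3(BJ)/def2-SVP in the gas phase lies 4.4 kcal/mol under the calculated value.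

A sceptic also asks about the surrounding medium. Going from the gas phase to the SMD (solvation model based on density) continuum model of acetonitrile at B3LYP-D3(BJ)/def2-SVP, in electronic energy, raises the barrier, counted from the complex of the two partners, by 1.3 kcal/mol. The other end of that range of media looks like this: going from the gas phase to the SMD (solvation model based on density) continuum model of toluene at B3LYP-D3(BJ)/def2-SVP, in electronic energy, moves the barrier, counted from the complex of the two partners, by 0.6 kcal/mol: the two values count as about the same.

Where does the step end? The calculation arrives at a reaction energy of -84.0 kcal/mol in free energy (harmonic, 1 atm) between the minima at the two ends of the path at ωB97X-D/def2-TZVP//B3LYP-D3(BJ)/def2-SVP in the gas phase.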